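Two rival paths start from the same sulfide, `C=CCSC(=C)COC`, and end in the same thione, `C=CCCC(=S)COC`. With the reacting atoms labelled, both run as `COC[C:9]([S:7][CH2:3][CH:1]=[CH2:6])=[CH2:2]>>COC[C:9](=[S:7])[CH2:2][CH2:6][CH:1]=[CH2:3]`. In the reactant, S7 stands between two carbon fragments: a vinyl unit made of C9 and C2, and an allyl unit made of C3, C1 and C6. C9 also carries the methoxymethyl group, which holds none of the bonds that change. In the product, S7 is bonded to C9 alone, and a chain runs from C9 through C2, C6 and C1 to C3, which is now a terminal alkene carbon.

The bond list follows from these two drawings. C2-C6 forms and S7-C3 breaks. C9-S7 rises to a double bond, C3-C1 rises to a double bond, C2-C9 drops to a single bond and C1-C6 drops to a single bond. At the transition state, C2, C9, S7, C3, C1 and C6 form a ring of six atoms, and every link of that ring is among the bonds that change.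

Both paths have this same list of bonds. The fork lies in the shape of the ring, a chair on one path and a boat on the other. That leaves several open questions. At what distance do C2 and C6 meet on each path, and how far apart have S7 and C3 moved? How high is each barrier above the shared reactant? Do the two transition states differ in charge?

Bond orders are Wiberg bond orders in the IAO basis and charges are IAO charges, at B3LYP-D3(BJ)/def2-SVP. Following the chair path to its saddle point, the optimised structure has 2.12 Å for C2-C6 and 2.35 Å for S7-C3 at the chair transition state. The boat path has 2.20 Å for C2-C6 and 2.43 Å for S7-C3 at the boat transition state. Where do these saddle points stand on the way from reactant to product? The transition state is central in both paths.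

Turning to energies, unless something else is named, an energy here is an electronic energy at ωB97M-V/def2-TZVP on geometries from B3LYP-D3(BJ)/def2-SVP in the gas phase, and a barrier is counted from the reactant at its lowest located minimum. Both paths join the same two structures, and the overall change comes out accordingly: the reaction energy in electronic energy between the separate, relaxed molecules of the two sides at ωB97M-V/def2-TZVP//B3LYP-D3(BJ)/def2-SVP in the gas phase on the boat path, -4.6 kcal/mol, and that on the chair path, -4.6 kcal/mol, are about the same.

How high are the two barriers? From the boat path to the chair path the barrier in electronic energy above the reactant at its lowest located minimum at ωB97M-V/def2-TZVP//B3LYP-D3(BJ)/def2-SVP in the gas phase goes down by 4.4 kcal/mol, from 29.4 kcal/mol to 25.0 kcal/mol. In the calculation, the chair path is favoured over the boat path, of the paths computed. Beside this stands a second pair of barriers: the barrier in electronic energy above the reactant at its lowest located minimum at B3LYP-D3(BJ)/def2-SVP in the gas phase on the chair path, 18.2 kcal/mol, is lower than that on the boat path, 22.0 kcal/mol.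

What differs between the two saddle points? The carbon atoms at the ends of the changing fragments are one place to look. The two paths are about the same in the charge on C2, the charge on C3 and the charge on C6, all at the transition state. The sulfur atom is the next place to look, and there the charge on S7 at the boat transition state, -0.07 e, is more negative than that at the chair transition state, -0.04 e. The remaining contrast lies in the two bonds that are made and broken in the same step. For the bond that breaks, S7-C3 at the chair transition state, 2.35 Å, is shorter than that bond at the boat transition state, 2.43 Å. For the bond that forms, C2-C6 at the boat transition state, 2.20 Å, is longer than that bond at the chair transition state, 2.12 Å.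

Does the distance of the forming bond go along with the barrier here?

In this pair the lower barrier in electronic energy above the reactant at its lowest located minimum at ωB97M-V/def2-TZVP//B3LYP-D3(BJ)/def2-SVP in the gas phase goes with the shorter C2-C6 distance at the transition state.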